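A: The drawing, `c1ccc([C:5](=[O:4])[N-:3][N+:1]#[C:9]c2ccncc2)cc1>>c1ccc(-[c:5]2[o:4][c:9](-c3ccncc3)[n:1][n:3]2)cc1`, has C9-O4 to make and no bond to break. The step drawn here, read from left to right, is a ring closure of an N-acyl nitrile imine to a 1,3,4-oxadiazole.

B: What else changes between the two drawings?

A: C5-O4 drops to a single bond and N3-C5 rises to a double bond. C9-N1 is drawn triple in the reactant and stands in the new ring in the product. The product ring has five atoms: one oxygen, two nitrogens and two carbons.

B: Which groups sit on the reacting atoms, and where are the formal charges?

A: C9 carries the pyridine ring and C5 carries the phenyl ring. N3 bears the negative formal charge, N1 the positive one. O4 and C9 are the two ends of the new bond.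

B: How close do O4 and C9 get at the saddle point, and how far has the new bond come there?

A: The optimised structure has a C9-O4 distance of 2.31 Å at the transition state, set against a C9-O4 distance of 1.36 Å at the product end of the path.

B: And its bond order?

A: Here, charges are IAO charges and bond orders are Wiberg bond orders in the IAO basis, at B3LYP-D3(BJ)/def2-SVP. The new bond shows a bond order of 0.21 for C9-O4 at the transition state, and C9-O4 stands at 16% of its change in bond order.

B: And C5-O4, N3-C5 and C9-N1 at that point?

A: The same structure carries a bond order of 1.61 for C5-O4, a bond order of 1.18 for N3-C5 and a bond order of 2.19 for C9-N1.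

B: Where does that place it between reactant and product?

A: This is an early transition state.

B: Does charge move between the two ends of the new bond on the way there?

A: The calculation places -0.48 e on O4 at the reactant end of the path and -0.46 e on O4 at the transition state. At the other end stand 0.09 e on C9 at the reactant end of the path and 0.18 e on C9 at the transition state.

B: How high is the climb?

A: Barriers are counted from the reactant at its lowest located minimum; unless something else is named they are given in electronic energy, in the gas phase, at ωB97M-V/def2-TZVP//B3LYP-D3(BJ)/def2-SVP. The path has a single stage. Keeping the structures of the saddle point and of the minima on both sides as B3LYP-D3(BJ)/def2-SVP gave them, the barrier in electronic energy above the reactant at its lowest located minimum in the gas phase is 6.3 kcal/mol at B3LYP-D3(BJ)/def2-SVP, 6.1 kcal/mol at B3LYP-D3(BJ)/def2-TZVP, 8.1 kcal/mol at M06-2X/def2-TZVP, 6.7 kcal/mol at ωB97X-D/def2-TZVP and 4.9 kcal/mol at ωB97M-V/def2-TZVP.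

B: And with a continuum around the molecule?

A: Going from the gas phase to the SMD (solvation model based on density) continuum model of acetonitrile at B3LYP-D3(BJ)/def2-SVP, in electronic energy, raises the barrier, counted from the reactant at its lowest located minimum, by 1.9 kcal/mol.

B: Where does the step end?

A: It ends with a reaction energy in electronic energy between the separate, relaxed molecules of the two sides at ωB97M-V/def2-TZVP//B3LYP-D3(BJ)/def2-SVP in the gas phase that comes to -42.0 kcal/mol.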